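I start with the drawing: `C[N@@+:3](c1cccc(F)c1)([CH2:4][C:9]#[CH:5])[O-:2]>>C[N:3](c1cccc(F)c1)[O:2][CH:5]=[C:9]=[CH2:4]`. N3 is the centre. It carries four groups: a methyl group, a fluorophenyl ring, O2 and the methylene C4. N3 has a formal positive charge and O2 a formal negative one. C4 is joined to C9, and C9 is triple-bonded to the terminal C5, which bears one hydrogen.

The step drawn here, read from left to right, is a [2,3] shift of propargylamine N-oxides to O-allenyl hydroxylamines.

Now the bonds. I read the two sides against each other. C5-O2 forms. C4-N3 breaks. C9-C4 is single on the left and double on the right. C5-C9 is triple on the left and double on the right. O2 stays bonded to N3. The methyl group and the ring stay on N3 too. On the right, the chain on O2 runs C5, C9, C4.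

I need my terms fixed. By bond order is meant the Wiberg bond order in the IAO basis, by charge the IAO charge, at B3LYP-D3(BJ)/def2-SVP.

Two questions are open. Which of the two bonds has moved further at the saddle point? And where between the two ends does that point lie?

I go to the saddle point. The optimised structure has a single imaginary frequency of 101i cm-1 and lengths of 2.63 Å for C5-O2 and 2.06 Å for C4-N3 at the transition state. For the two ends of the path I note C4-N3 measuring 1.54 Å at the reactant end of the path and C5-O2 measuring 1.39 Å at the product end of the path.

Now I look at the bond orders. The saddle point has a bond order of 0.13 for C5-O2 at the transition state and a bond order of 0.43 for C4-N3. The carbon chain there has a bond order of 1.29 for C9-C4 and a bond order of 2.65 for C5-C9. C5-O2 has covered 12% of the way to its product bond order. C4-N3 has covered 51% of the way to its product bond order. That settles my question: C4-N3 is further along than C5-O2 at the transition state. The two forming and breaking bonds have made 32% of their change in bond order on average at the transition state. I place the point on the path: the saddle point is early.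

Which atom takes up charge as C4 leaves N3? I set O2 with a charge of -0.69 e at the reactant end of the path beside O2 with a charge of -0.49 e at the transition state. For the carbon, I set C4 with a charge of -0.16 e at the reactant end of the path beside C4 with a charge of -0.28 e at the transition state.

Which bond carries the motion across the saddle point? C5-O2 makes up 79% of the stretching of the two forming and breaking bonds in the imaginary mode. C4-N3 makes up 21% of the stretching of the two forming and breaking bonds in the imaginary mode.

Now the height. The setting, unless another is named: electronic energy, ωB97M-V/def2-TZVP//B3LYP-D3(BJ)/def2-SVP, the gas phase, with a barrier measured from the reactant at its lowest located minimum. The calculation puts the climb at a barrier of 22.4 kcal/mol at ωB97M-V/def2-TZVP//B3LYP-D3(BJ)/def2-SVP in the gas phase, in electronic energy, above the reactant at its lowest located minimum.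

Where does the step end? The computed path closes with a reaction energy of -19.1 kcal/mol at ωB97M-V/def2-TZVP//B3LYP-D3(BJ)/def2-SVP in the gas phase, in electronic energy, between the reactant and the product, each at its lowest located minimum.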